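`C=CC[N+:4](=[CH2:9])[O-:3].FC(F)(F)C(F)(F)[CH:8]=[CH2:6]`

An allyl group sits on the nitrogen N4 of the nitrone, and a pentafluoroethyl group sits on the alkene carbon C8: `C=CC[N+:4](=[CH2:9])[O-:3].FC(F)(F)C(F)(F)[CH:8]=[CH2:6]>>C=CC[N:4]1[CH2:9][CH2:6][C@@H:8](C(F)(F)C(F)(F)F)[O:3]1`. N4 carries a formal positive charge. Its other two neighbours are the oxygen O3, which carries a formal negative charge and bears no further group, and the methylene carbon C9, joined to N4 by a double bond. C9 bears two hydrogens beside that bond. In the alkene, C8 holds one hydrogen beside the pentafluoroethyl group, whose carbon next to C8 bears two fluorines and whose outer carbon bears three. C6, at the other end of the double bond, is an unsubstituted methylene. As drawn, from left to right, this step is a 1,3-dipolar cycloaddition of a nitrone to an alkene. Two bonds form in this step. C9-C6 forms between the methylene carbon of the nitrone and the methylene end of the alkene. O3-C8 forms between the nitrone oxygen and the alkene carbon that holds the fluorinated group. C9-N4 drops to a single bond, and C6-C8 drops to a single bond. The allyl double bond stands unchanged on both sides of the arrow and lies outside the set of reacting atoms. The product `C=CC[N:4]1[CH2:9][CH2:6][C@@H:8](C(F)(F)C(F)(F)F)[O:3]1` has a new five-membered ring made of N4, C9, C6, C8 and O3, with the formal charges gone. In it, N4 bears the allyl group, and C8 is a stereocentre bearing hydrogen and the pentafluoroethyl group. Geometries from B3LYP-D3(BJ)/def2-SVP; on them electronic energies in the gas phase, barriers from the separated molecules. This step's barrier reads 10.5 kcal/mol at B3LYP/def2-SVP and 2.6 kcal/mol at B3LYP-D3(BJ)/def2-SVP, a move by -7.9 kcal/mol. The class's own record, 299 steps computed alike: a median move of -8.6 kcal/mol, eight of ten from -10.1 kcal/mol to -7.3 kcal/mol: this step lies inside that span. The barrier at B3LYP/def2-SVP with the class's median added came within 1.5 kcal/mol of the barrier at B3LYP-D3(BJ)/def2-SVP in eight of ten or more of these steps: allow for as much on a next step of the class. Held against this step: the sum, 1.9 kcal/mol, lies 0.7 kcal/mol from the barrier at B3LYP-D3(BJ)/def2-SVP, 2.6 kcal/mol: inside the allowance. B3LYP-D3(BJ)/def2-SVP puts this step's barrier too low: on the same geometries ωB97M-V/def2-TZVP gives 10.1 kcal/mol.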